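The bonds to be made and broken stand in `COC(=C\F)/[CH:8]=[CH:7]\[CH:1]=[CH:6]/[CH3:3]>>CO/C(=C\F)[CH2:8]/[CH:7]=[CH:1]\[CH:6]=[CH2:3]`: H3-C8 forms and H3-C3 breaks. H3 leaves the methyl carbon C3 and arrives at C8, the other end of a chain of five carbons, C3, C6, C1, C7 and C8. In the same step, C3-C6 and C1-C7 rise to double bonds, and C6-C1 and C7-C8 drop to single bonds. C8 is bonded to a carbon that bears a methoxy group and a double bond to a fluorine-bearing carbon. As drawn, from left to right, this step is a [1,5]-sigmatropic hydrogen shift.

How high is the saddle point between the two sides? Is that height one number, or does it depend on the kind of energy counted? One convention has to stand before any figure. Unless something else is named, an energy here is an electronic energy at ωB97M-V/def2-TZVP on geometries from B3LYP-D3(BJ)/def2-SVP in the gas phase, and a barrier is counted from the reactant at its lowest located minimum. Counted that way, the step faces a 39.7 kcal/mol barrier in electronic energy above the reactant at its lowest located minimum at ωB97M-V/def2-TZVP//B3LYP-D3(BJ)/def2-SVP in the gas phase.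

Vibrations enter next. The zero-point term brings a 36.8 kcal/mol barrier in electronic energy with zero-point energy above the reactant at its lowest located minimum at ωB97M-V/def2-TZVP//B3LYP-D3(BJ)/def2-SVP in the gas phase. Thermal motion comes in with the next rung, which brings a 35.9 kcal/mol barrier in enthalpy above the reactant at its lowest located minimum at ωB97M-V/def2-TZVP//B3LYP-D3(BJ)/def2-SVP in the gas phase. The free energy of activation is the difference in Gibbs free energy between the saddle point and the reactant, the quantity that enters the rate of the step. The harmonic treatment of the vibrations yields a 39.0 kcal/mol barrier in free energy (harmonic, 1 atm) above the reactant at its lowest located minimum at ωB97M-V/def2-TZVP//B3LYP-D3(BJ)/def2-SVP in the gas phase. Going from electronic energy to free energy (harmonic, 1 atm) at B3LYP-D3(BJ)/def2-SVP in the gas phase moves the barrier, counted from the reactant at its lowest located minimum, by 0.7 kcal/mol, which counts as about the same. A separate treatment of the low modes gives a 38.1 kcal/mol barrier in free energy (low modes after Grimme, 1 atm) above the reactant at its lowest located minimum at ωB97M-V/def2-TZVP//B3LYP-D3(BJ)/def2-SVP in the gas phase. The standard state is the last choice. With the other standard state, the harmonic treatment comes to a 39.0 kcal/mol barrier in free energy (harmonic, 1 M) above the reactant at its lowest located minimum at ωB97M-V/def2-TZVP//B3LYP-D3(BJ)/def2-SVP in the gas phase, and the low-mode treatment comes to a 38.1 kcal/mol barrier in free energy (low modes after Grimme, 1 M) above the reactant at its lowest located minimum at ωB97M-V/def2-TZVP//B3LYP-D3(BJ)/def2-SVP in the gas phase.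

Where does the step lead? The step ends with a reaction energy of 2.8 kcal/mol in electronic energy between the minima at the two ends of the path at B3LYP-D3(BJ)/def2-SVP in the gas phase. The path closes with a reaction energy of 1.3 kcal/mol in electronic energy between the minima at the two ends of the path at ωB97M-V/def2-TZVP//B3LYP-D3(BJ)/def2-SVP in the gas phase.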